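The question is which bonds change when `O=[C:1]1[CH2:5][C@@:7](c2ccco2)(C(F)(F)F)[O:4]1>>O=[C:1]=[CH2:5].FC(F)(F)[C:7](c1ccco1)=[O:4]` runs, and how high the barrier of this step is. C5-C7 breaks and O4-C1 breaks. C5-C1 rises to a double bond and C7-O4 rises to a double bond. No bond forms between atoms that are apart in the reactant.

The reactant, `O=[C:1]1[CH2:5][C@@:7](c2ccco2)(C(F)(F)F)[O:4]1`, is a four-membered lactone. Its ring runs from the carbonyl carbon C1 to the methylene carbon C5, on to the quaternary carbon C7, on to the ring oxygen O4 and back to C1. C7 also carries the trifluoromethyl group and the furan ring, attached through the furan carbon next to the furan oxygen. The two ring bonds that break share no atom: they are opposite sides of the ring. Cutting along those two sides leaves two pairs of atoms, C1 with C5 and C7 with O4.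

The pair C1 and C5 keeps the carbonyl oxygen on C1 and the two hydrogens on C5, and it leaves as ketene, `[CH2:5]=[C:1]=O`. The pair C7 and O4 keeps the furan ring and the trifluoromethyl group, and it leaves as the ketone `[O:4]=[C:7](c1ccco1)C(F)(F)F`, in which the former ring oxygen O4 is the carbonyl oxygen. C1 starts with a single bond to C5, a single bond to O4 and a double bond to its oxygen; in ketene it has two double bonds. C7 starts as a stereocentre with four single bonds; in the ketone it has three neighbours and the stereocentre is gone. One molecule becomes two, and the height of the saddle point between them is the remaining question.

Energies are electronic, at B3LYP-D3(BJ)/def2-SVP; the barrier is counted from the minimum at the reactant end of the path; each number in a solvent rests on single points at the gas-phase geometries and is set against the gas phase; 0.5 kcal/mol or less counts as about the same. One saddle point separates the lactone from the two fragments. The calculation gives a barrier of 49.1 kcal/mol in the gas phase. In the conductor-like model acetonitrile raises the barrier by 0.7 kcal/mol and toluene raises it by 0.5 kcal/mol: the second counts as about the same as in the gas phase. In SMD acetonitrile raises the barrier by 1.7 kcal/mol and toluene raises it by 1.1 kcal/mol. The two continuum models part most for acetonitrile: SMD gives a barrier 1.0 kcal/mol higher than the conductor-like model. The charges are IAO charges. The labelled atoms are C1, C5, C7 and O4, the ring atoms of the lactone as drawn: C5-C7 breaks, O4-C1 breaks, C5-C1 rises to a double bond and C7-O4 rises to a double bond. The labelled atoms bear 0.13 e more charge, whatever its sign, at the transition state than at the reactant end of the path. Take 100 steps computed alike whose labelled atoms bear over 0.10 e more charge, signs aside, at the transition state: acetonitrile in the conductor-like model lowers the barrier in 73 of them, leaves it about the same in 20 and raises it in 7; this step is among the 7 with the higher barrier; in SMD acetonitrile raises this step's barrier. With the geometries unchanged, a better level, ωB97M-V/def2-TZVP, gives this step a gas-phase barrier of 58.4 kcal/mol.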